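As drawn, the two reactants `C[C:2]1=[CH:5]C[N:1]=[C:9]1N` and `C[C:2]1=[C:5](O)C[N:1]=[C:9]1N` share one five-membered ring. In it N1 is doubly bonded to C9, which bears the amino group; C9 is joined to C2, which bears the methyl group; and C2 is doubly bonded to C5. A methylene carbon links C5 back to N1. The step is `C[C:2]1=[CH:5]C[N:1]=[C:9]1N>>C[C:2]1=[C:9](N)[N:1]2C[CH:5]21` for the hydrogen member and `C[C:2]1=[C:5](O)C[N:1]=[C:9]1N>>C[C:2]1=[C:9](N)[N:1]2C[C:5]21O` for the hydroxy member. The C5-N1 bond forms across the ring, and the products `C[C:2]1=[C:9](N)[N:1]2C[CH:5]12` and `C[C:2]1=[C:9](N)[N:1]2C[C:5]12O` hold a four-membered and a three-membered ring that share this new bond. The one change between the members is the group on C5, hydrogen or hydroxy. It sits directly on an atom that receives the new bond.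

The forecaster reasoned that the oxygen lone pair in the hydroxy member is conjugated with the adjacent double bond and, through it, with the imine. It reasoned that this conjugation would stabilise the reactant and would be given up once C5 becomes saturated. The forecaster argued that an oxygen already feeding electron density into C5 should make that carbon a poorer partner for the approaching nitrogen. The forecaster concluded that the hydrogen member would react over the lower barrier, and it expected a clear but moderate gap.

A convention comes before any energy: unless something else is named, an energy here is an electronic energy at ωB97M-V/def2-TZVP on geometries from B3LYP-D3(BJ)/def2-SVP in the gas phase, and a barrier is counted from the minimum at the reactant end of the path. On the order of the two barriers, the blind forecast that the hydrogen member would have the lower barrier does not hold: the barrier in electronic energy above the minimum at the reactant end of the path at ωB97M-V/def2-TZVP//B3LYP-D3(BJ)/def2-SVP in the gas phase for the hydrogen member, 81.9 kcal/mol, is higher than that for the hydroxy member, 66.8 kcal/mol. The blind forecast of 3.0 kcal/mol for the gap by which the hydrogen member would lie below the other, both barriers taken in electronic energy above the minimum at the reactant end of the path at ωB97M-V/def2-TZVP//B3LYP-D3(BJ)/def2-SVP in the gas phase, came out 18.1 kcal/mol too large. Stated from one member to the other, the barrier in electronic energy above the minimum at the reactant end of the path at ωB97M-V/def2-TZVP//B3LYP-D3(BJ)/def2-SVP in the gas phase of the hydroxy member lies 15.1 kcal/mol below that of the hydrogen member.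

The substituent stands on C5. The bond to ask about at the saddle point is C5-N1. A definition is needed for that: by bond order is meant the Wiberg bond order in the IAO basis, at B3LYP-D3(BJ)/def2-SVP. In the computed structures the share of its change in bond order that C5-N1 has made at the transition state of the hydrogen member, 49%, and that at the transition state of the hydroxy member, 54%, are about the same. As to the place of the saddle point on the path, the transition state is central in both members. Where the step ends is the remaining matter, and the calculation finds that the reaction energy in electronic energy between the minima at the two ends of the path at ωB97M-V/def2-TZVP//B3LYP-D3(BJ)/def2-SVP in the gas phase for the hydrogen member, 58.2 kcal/mol, is higher than that for the hydroxy member, 56.6 kcal/mol. At the level of the geometries themselves the hydrogen member has a barrier for the hydrogen member of 81.6 kcal/mol in electronic energy above the minimum at the reactant end of the path at B3LYP-D3(BJ)/def2-SVP in the gas phase. The hydroxy member comes to a barrier for the hydroxy member of 67.4 kcal/mol in electronic energy above the minimum at the reactant end of the path at B3LYP-D3(BJ)/def2-SVP in the gas phase.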